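I start at the reactant end, with every bond still as drawn. The molecule is `[H]/N=C1\C[CH2:6][C:1]1(C)[C-:9]=[NH2+:4]`. I read it atom by atom. There is a four-membered ring. C1 is one of its corners and carries a methyl group. C6 is a ring methylene and is bonded to C1. Another corner is the imine carbon, with its nitrogen outside the ring. Outside the ring too, C1 holds C9. C9 has a formal negative charge and a drawn double bond to N4. N4 carries two hydrogens and a formal positive charge.

Now the product, `[H]/N=C1\C[CH2:6][C:9]([NH2:4])=[C:1]1C`. I count the ring again. It has five members, and C9 is one of them. So C9 has gone into the ring between C1 and C6. I commit to the bookkeeping. C6-C9 forms. C6-C1 breaks. C9-C1 rises to a double bond. C9-N4 drops to a single bond, and N4 ends as a plain amino group with the formal charges gone. The methylene C6 moves from one carbon to its neighbour. The reacting atoms C1, C6 and C9 make a ring of three at the transition state.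

What do I want to know? Where do C6 and C9 stand at the start of the stretch? How high is the barrier? Where on the path does the transition state lie? How many stages does the path have? Where is each of the two bonds to C6 half changed? Where do the atoms stand near the end?

Two conventions come in here. For the bonds, by bond order is meant the Wiberg bond order in the IAO basis, by charge the IAO charge. For the energies, barriers are counted from the minimum at the reactant end of the path; unless something else is named they are given in electronic energy, in the gas phase, at B3LYP-D3(BJ)/def2-SVP.

I look at the triangle at the start, at the gap from C6 to C9 and at the bond from C6 to C1. The calculation gives that 1% into the stretch of the path in which the bonds change, the electronic energy at B3LYP-D3(BJ)/def2-SVP in the gas phase stands at 7.7 kcal/mol above the minimum at the reactant end of the path; C6-C9 is 2.29 Å long (bond order 0.06), C6-C1 is 1.62 Å long (0.89).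

Next the top of the path. The calculation gives a 22.3 kcal/mol barrier in electronic energy above the minimum at the reactant end of the path at B3LYP-D3(BJ)/def2-SVP in the gas phase. A second level on the same geometry gives a 23.4 kcal/mol barrier in electronic energy above the minimum at the reactant end of the path at ωB97M-V/def2-TZVP//B3LYP-D3(BJ)/def2-SVP in the gas phase. As for its place, the transition state lies at 45% of the stretch of the path in which the bonds change. By the calculation, judged by how far the bond changes have come, the transition state is early. As for the course, the path has a single stage.

Now the two bonds to C6, each taken alone. By the calculation, C6-C1 is half changed at 49% of the stretch of the path in which the bonds change. Likewise, C6-C9 is half changed at 54% of that stretch.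

Then I go to the product end and look at the same two distances once again. There the calculation gives that 96% into the stretch of the path in which the bonds change, the electronic energy at B3LYP-D3(BJ)/def2-SVP in the gas phase stands at -17.9 kcal/mol above the minimum at the reactant end of the path; C6-C9 is 1.64 Å long (bond order 0.93), C6-C1 is 2.21 Å long (0.05).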